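Look at the left side of `CCOC(=O)/[CH:9]=[CH:4]/[CH2:3][N+:2](C)(C)[O-:5]>>CCOC(=O)[C@H:9]([CH:4]=[CH2:3])[O:5][N:2](C)C`: N2 carries two methyl groups and O5, with a formal plus charge on N2 and a formal minus charge on O5, and its fourth bond runs to the methylene carbon C3. C3 is joined to C4, C4 is double-bonded to C9, and C9 bears the ethyl ester group and one hydrogen.

As drawn, from left to right, this step is a [2,3]-Meisenheimer rearrangement of an allylic amine oxide.

The two formal charges sit on neighbouring atoms, and the molecule as a whole is neutral. At the far end of the chain from N2, the ester-bearing carbon C9 is the atom that takes up the oxygen: C9-O5 forms. At the other end, C3-N2 breaks. C9-C4 drops to a single bond and C4-C3 rises to a double bond. The product carries no formal charges. C9 is now a stereocentre bearing O5, the ester group, one hydrogen and a vinyl group ending in the methylene carbon C3, while N2 bears O5 and its two methyl groups.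

Geometries from B3LYP-D3(BJ)/def2-SVP; on them electronic energies in the gas phase, barriers from the reactant at its lowest located minimum. From B3LYP-D3(BJ)/def2-SVP to B3LYP-D3(BJ)/def2-TZVP this step's barrier goes from 8.5 kcal/mol to 11.5 kcal/mol: by +3.0 kcal/mol. The moves of 91 steps computed alike in its class have the median +2.3 kcal/mol; eight of ten of those steps lie between +0.9 kcal/mol and +3.3 kcal/mol: this step lies inside that span. Take what B3LYP-D3(BJ)/def2-SVP gives for the barrier of a next step computed alike, add the class's median, and the result estimates the B3LYP-D3(BJ)/def2-TZVP barrier within an allowance of 1.4 kcal/mol: in the class itself that held for eight of ten or more of the steps. By themselves this step's two barriers differ by 3.0 kcal/mol; the median puts the sum at 10.8 kcal/mol, a distance of 0.7 kcal/mol: within the allowance. This step belongs to the 91 steps counted. On the same geometries the more reliable ωB97M-V/def2-TZVP gives this step a barrier of 20.5 kcal/mol.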